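A carbonyl group, a silyl group with three hydrogens and a benzene ring meet at one carbon in `N#Cc1cccc([C:8](=[O:3])[SiH3:2])c1>>N#Cc1cccc([C:8][O:3][SiH3:2])c1`. As drawn, from left to right, this step is a 1,2-shift of silicon from carbon to oxygen in an acylsilane.

Which atom carries what in the reactant? C8 is the carbonyl carbon: it holds O3 by a double bond, and it holds Si2 and one ring carbon by single bonds. O3 is bonded to C8 alone. Si2 bears three hydrogens besides its bond to C8.

Where does the rest of the molecule stand? The six-membered benzene ring has two substituents: C8 on one ring carbon and the cyano group on another. One ring carbon lies between those two, a meta arrangement. The cyano group is bonded to none of the reacting atoms, and its carbon-nitrogen triple bond is drawn the same on both sides of the arrow. The ring is drawn unchanged as well.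

Which bonds change? Si2, O3 and C8 are the only atoms whose bonds differ between the two structures, and every pair among them is involved: Si2-C8 breaks, Si2-O3 forms, and C8-O3 drops to a single bond.

What is new in the product, `N#Cc1cccc([C:8][O:3][SiH3:2])c1`? The new bond is Si2-O3, and O3 now bridges C8 and Si2. C8 now bears just two bonds, one to O3 and one to the ring carbon. Both molecules are drawn neutral.

Barriers from the reactant at its lowest located minimum, in electronic energy, in the gas phase, on geometries optimised at B3LYP-D3(BJ)/def2-SVP. The barrier of this step: 34.3 kcal/mol at B3LYP/def2-SVP; 35.8 kcal/mol at B3LYP-D3(BJ)/def2-SVP; the move, +1.5 kcal/mol. Eight of ten of the 41 steps of its class computed alike show a move between +0.5 kcal/mol and +2.1 kcal/mol, with a median of +1.4 kcal/mol: this step lies inside that span. For a next step of this class computed alike: add the class's median to the barrier at B3LYP/def2-SVP and allow for 0.9 kcal/mol: in eight of ten or more of these steps the sum lay that near the barrier at B3LYP-D3(BJ)/def2-SVP. On this step itself 34.3 kcal/mol with the median added gives 35.7 kcal/mol, 0.1 kcal/mol from the 35.8 kcal/mol at B3LYP-D3(BJ)/def2-SVP: within that allowance; without the median added the miss is 1.5 kcal/mol; this step is one of the 41 steps counted.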